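What has to change in `C=[CH:5][CH2:2][CH:7](C)[NH:6]O`? N6-C5 forms. C2-C5 breaks, and C7-N6 breaks as well. C7-C2, drawn single in the reactant, rises to a double bond in the product. What leaves is `C[CH:7]=[CH2:2]`, which keeps C7 and C2, and `C=[CH:5][NH:6]O`, in which the nitrogen N6 with its hydroxyl group is attached to the vinyl carbon C5. In the reactant N6 is bonded to C7, C7 to C2 and C2 to C5, a chain of four atoms. At the saddle point the reacting atoms form a ring of four atoms: C5, C2, C7 and N6.

A sceptic asks at once what stands behind any number quoted for such a step. Where do the structures come from? The saddle point and the minima on both sides were optimised at B3LYP-D3(BJ)/def2-SVP in the gas phase; each other level named below is a single point on those geometries. And what does an energy mean in what comes next? The convention is this: unless something else is named, an energy here is an electronic energy at B3LYP-D3(BJ)/def2-SVP in the gas phase, and a barrier is counted from the minimum at the reactant end of the path.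

Two things are then open. How far does the barrier differ when the energy is taken at another level on the same structures? And how high is it at each of them?

The shifts come before the barriers. Take the level that keeps the basis set of the optimisation: in electronic energy in the gas phase, the change from B3LYP-D3(BJ)/def2-SVP to B3LYP/def2-SVP//B3LYP-D3(BJ)/def2-SVP moves the barrier, counted from the minimum at the reactant end of the path, by 0.7 kcal/mol, which counts as about the same. Next comes the level that differs from the optimisation's own in name and in basis set alike: in electronic energy in the gas phase, the change from B3LYP-D3(BJ)/def2-SVP to M06-2X/def2-TZVP//B3LYP-D3(BJ)/def2-SVP raises the barrier, counted from the minimum at the reactant end of the path, by 2.5 kcal/mol.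

Now the heights themselves, in the same order of levels. How much energy has to be found to reach the four-membered ring of reacting atoms at the saddle point? The answer of the calculation is that on the geometries optimised at B3LYP-D3(BJ)/def2-SVP, the saddle point's and those of the minima on both sides, the barrier in electronic energy above the minimum at the reactant end of the path in the gas phase comes to 74.7 kcal/mol at B3LYP-D3(BJ)/def2-SVP, 75.5 kcal/mol at B3LYP/def2-SVP and 77.2 kcal/mol at M06-2X/def2-TZVP.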